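The structures in `C[B:1](C)[C@@H:9]1[CH:7]=[CH:2][C:6](c2c(F)c(F)c(F)c(F)c2F)=[CH:4]1>>C[B:1](C)[C@H:7]1[CH:9]=[CH:4][C:6](c2c(F)c(F)c(F)c(F)c2F)=[CH:2]1` show a boron atom, B1, that carries two methyl groups and is bonded to the ring carbon C9. The ring has five carbons. C9 also bears a hydrogen, and its ring neighbours are C7 and C4. A pentafluorophenyl group sits on C6, two bonds from C9 and two bonds from C7. On the right-hand side B1 stands on C7: the B1-C7 bond forms and the B1-C9 bond breaks. C9-C4 and C2-C6 rise to double bonds, while C7-C2 and C6-C4 drop to single bonds.

The step drawn here, read from left to right, is a [1,5]-sigmatropic shift of a boryl group around a cyclopentadiene ring. The two sides of this step are mirror images of one molecule, which a drawing without stereo marks does not show: the step is degenerate.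

From the structures one would expect the empty orbital of boron to overlap with the π system of the ring while B1 bridges C9 and C7. The forecaster reasoned that this step should be facile since the bonds made and broken are both boron-carbon bonds. The two methyl groups should raise the barrier slightly by reducing the Lewis acidity of boron. The forecaster expected the aryl group on C6 to nudge the barrier upward by drawing π density from the ring. The forecaster reasoned that the two sides would be mirror-image isomers with the aryl group conjugated alike, and it expected no energy gap between them.

To fix the terms, barriers are counted from the reactant at its lowest located minimum; unless something else is named they are given in electronic energy, in the gas phase, at ωB97M-V/def2-TZVP//B3LYP-D3(BJ)/def2-SVP. The calculation finds a 3.6 kcal/mol barrier in electronic energy above the reactant at its lowest located minimum at ωB97M-V/def2-TZVP//B3LYP-D3(BJ)/def2-SVP in the gas phase. As for the height of the climb, the blind forecast of 12.0 kcal/mol for the barrier in electronic energy above the reactant at its lowest located minimum at ωB97M-V/def2-TZVP//B3LYP-D3(BJ)/def2-SVP in the gas phase was 8.4 kcal/mol too high.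

Zero-point energy is the energy of vibration that a molecule retains in its lowest vibrational state. Including it gives a 3.5 kcal/mol barrier in electronic energy with zero-point energy above the reactant at its lowest located minimum at ωB97M-V/def2-TZVP//B3LYP-D3(BJ)/def2-SVP in the gas phase. Going from electronic energy to electronic energy with zero-point energy at B3LYP-D3(BJ)/def2-SVP in the gas phase moves the barrier, counted from the reactant at its lowest located minimum, by 0.1 kcal/mol, which counts as about the same. Enthalpy comes next, with a 3.0 kcal/mol barrier in enthalpy above the reactant at its lowest located minimum at ωB97M-V/def2-TZVP//B3LYP-D3(BJ)/def2-SVP in the gas phase. Going from electronic energy to enthalpy at B3LYP-D3(BJ)/def2-SVP in the gas phase moves the barrier, counted from the reactant at its lowest located minimum, by 0.6 kcal/mol, which counts as about the same. The free energy stands at a 4.7 kcal/mol barrier in free energy (harmonic, 1 atm) above the reactant at its lowest located minimum at ωB97M-V/def2-TZVP//B3LYP-D3(BJ)/def2-SVP in the gas phase. Going from electronic energy to free energy (harmonic, 1 atm) at B3LYP-D3(BJ)/def2-SVP in the gas phase raises the barrier, counted from the reactant at its lowest located minimum, by 1.1 kcal/mol. Treating the low modes separately yields a 4.3 kcal/mol barrier in free energy (low modes after Grimme, 1 atm) above the reactant at its lowest located minimum at ωB97M-V/def2-TZVP//B3LYP-D3(BJ)/def2-SVP in the gas phase. Going from electronic energy to free energy (low modes after Grimme, 1 atm) at B3LYP-D3(BJ)/def2-SVP in the gas phase moves the barrier, counted from the reactant at its lowest located minimum, by 0.7 kcal/mol, which counts as about the same. Changing the standard state gives a 4.7 kcal/mol barrier in free energy (harmonic, 1 M) above the reactant at its lowest located minimum at ωB97M-V/def2-TZVP//B3LYP-D3(BJ)/def2-SVP in the gas phase, alongside a 4.3 kcal/mol barrier in free energy (low modes after Grimme, 1 M) above the reactant at its lowest located minimum at ωB97M-V/def2-TZVP//B3LYP-D3(BJ)/def2-SVP in the gas phase.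

The count can also begin at the end of the path itself, which gives a 3.5 kcal/mol barrier in electronic energy above the minimum at the reactant end of the path at ωB97M-V/def2-TZVP//B3LYP-D3(BJ)/def2-SVP in the gas phase.

The step closes with a 0.0 kcal/mol reaction energy in electronic energy between the minima at the two ends of the path at ωB97M-V/def2-TZVP//B3LYP-D3(BJ)/def2-SVP in the gas phase. The path also carries a 0.1 kcal/mol reaction energy in electronic energy between the minima at the two ends of the path at B3LYP-D3(BJ)/def2-SVP in the gas phase. The two sides have a 0.0 kcal/mol reaction energy in electronic energy between the separate, relaxed molecules of the two sides at ωB97M-V/def2-TZVP//B3LYP-D3(BJ)/def2-SVP in the gas phase. The blind forecast of 0.0 kcal/mol for the reaction energy in electronic energy between the separate, relaxed molecules of the two sides at ωB97M-V/def2-TZVP//B3LYP-D3(BJ)/def2-SVP in the gas phase was exactly right, which counts as a hit.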